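`[Pd+:6]<-1([C@@H:3]([CH2:1]c2cc(ccc2C)-c2nc(O)c(c(n2)C(O)=O)O)C(=O)OC)<-[P:4](CCC[P:2]1(c1ccccc1)c1ccccc1)(c1ccccc1)c1ccccc1`

A: Next to Pd6 sit P2, P4 and C3; C3 carries a methyl ester and is bonded to C1, which holds a methyl-bearing benzene ring linked to a pyrimidine ring: `[Pd+:6]<-1([C@@H:3]([CH2:1]c2cc(ccc2C)-c2nc(O)c(c(n2)C(O)=O)O)C(=O)OC)<-[P:4](CCC[P:2]1(c1ccccc1)c1ccccc1)(c1ccccc1)c1ccccc1>>[PdH+:6]<-1<-2(<-[CH:3](C(=O)OC)=[CH:1]2c2c(C)ccc(-c3nc(C(=O)O)c(c(O)n3)O)c2)<-[P:2](c2ccccc2)(CCC[P:4]1(c1ccccc1)c1ccccc1)c1ccccc1`.

B: The ligands of Pd6 at the start include bis(diphenylphosphino)propane. At the start H1 and C1 are held by Pd6 in an agostic contact that is not drawn.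

A: Energies and structures were taken from a neural network potential, OrbMol v2.

B: As drawn, Pd6-H1 forms, and C1-H1 breaks; C1 joins Pd6 as part of the bound alkene.

A: What happens here is the loss of a beta hydrogen from a cationic palladium alkyl to the metal.

B: The complex bears a single positive charge, with no counterion.

A: The forecaster saw the drawing, the type of step and a note on the start, and no number. It took the agostic cation to have paid for much of the approach already, which left a short passage of H1 from C1 to Pd6 with little heavy-atom motion and a small barrier on a cationic, electron-hungry metal held by a chelating diphosphine. It placed C3 opposite P2 and H1 opposite P4, and it judged that a new hydride opposite a phosphorus donor cost something. It reckoned that the ester on C3 weakened the metal-alkyl bond a little and made the new alkene a poorer donor but a better acceptor, while the aryl on C1 stabilised the growing double bond, its ortho methyl added mild crowding, and the remote pyrimidine substituents hardly mattered. It therefore put the product, a hydride holding a conjugated, electron-poor alkene side-on, slightly uphill of the agostic form. It pictured a saddle late in the hydrogen transfer, with Pd6-H1 almost a finished hydride bond and C1-H1 well stretched.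

B: At the start C3 stands across Pd6 from P2, at the end the former H1 from P4, and no rearranged form was examined. The bound alkene ends with its two groups on opposite sides of the double bond.

A: OrbMol v2 aims to copy ωB97M-V/def2-TZVPD; a small network trained at that level on similar steps corrected the electronic energies.

B: What does the step cost?

A: Gas-phase electronic energy is meant, counted from the starting form, save where noted. The step climbs over a barrier of 4.9 kcal/mol in electronic energy. The path was traced from a single initial conformer. The forecast of 6.0 kcal/mol for the barrier in electronic energy turned out 1.1 kcal/mol too high. The end lies 2.7 kcal/mol above the start in electronic energy. The guess of 3.0 kcal/mol for the end minus the start in electronic energy turned out 0.3 kcal/mol too high.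

B: And in free energy?

A: The step carries a free energy barrier of 3.9 kcal/mol at 298 K and one atmosphere (low modes after Grimme). In free energy at 298 K, end minus start is 2.7 kcal/mol. The thermal terms come from the potential without the correction.

B: What limits these figures?

A: The electronic energies include no zero-point energy, while a hydrogen moves in this step. In one direction, forward or back, the barrier lies near the method's error.

B: Where does H1 stand along the way?

A: C1-H1 is 1.20 Å in the reactant form and 1.72 Å in the transition structure. On C1-H1 at the saddle the forecaster named 1.52 Å, which is 0.20 Å too short. At the saddle point Pd6-H1 is 1.59 Å, in the product form 1.57 Å. The guess for Pd6-H1 in the transition state, 1.60 Å, turned out 0.01 Å too long.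

B: And the carbons around it?

A: Pd6-C1 is 2.34 Å in the reactant form and 2.29 Å in the transition state. Pd6-C3 moves from 2.06 Å through 2.16 Å at the saddle to 2.28 Å. C3-C1 goes from 1.50 Å through 1.41 Å at the saddle point to 1.37 Å.

B: What do the phosphorus atoms do?

A: In the reactant form Pd6-P4 is 2.26 Å, at the transition state 2.33 Å, in the product form 2.37 Å. Pd6-P2 is 2.33 Å in the reactant form, 2.28 Å in the transition structure and 2.24 Å in the product form. The angle P2-Pd6-H1 is 87° at the saddle and 75° in the product form.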